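The bonds that have to change in `F[C:4]1=[CH:3][CH2:7][CH2:9]1>>F[C:4]([CH:3]=[CH2:7])=[CH2:9]` are four: C7-C9, C7-C3, C4-C9 and C3-C4. As drawn, from left to right, this step is an electrocyclic ring opening of a cyclobutene.

The reactant is a fluorocyclobutene, a ring of four carbon atoms that run C4, C3, C7, C9, with C9 joined back to C4. Its one double bond is C3-C4, and the other three ring bonds are single. C4 carries the fluorine, the one atom in the molecule that is neither carbon nor hydrogen. C3 is the second alkene carbon and carries a single hydrogen. C7 and C9 are methylene carbons, each with two hydrogens and no other substituent. C7-C9 lies across the ring from the double bond and shares no atom with C3-C4.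

C7-C9 breaks, and the ring is lost with it. C7-C3, single in the reactant, rises to a double bond. C4-C9, also single in the reactant, rises to a double bond. C3-C4, the double bond of the ring, drops to a single bond. The molecule holds four carbons, one fluorine and five hydrogens, and the product holds the same atoms: the fluorine remains on C4, and every hydrogen remains on its carbon. Each of the three carbon-carbon bonds that survive joins the same two carbons as in the reactant. The product is a fluorobutadiene, an open chain of four carbons with its two double bonds in new positions: C7 and C9 are its methylene ends, C3 bears one hydrogen, and C4 bears the fluorine.

B3LYP-D3(BJ)/def2-SVP for energies, geometries and harmonic frequencies alike, an ideal gas at 298.15 K and 1 atm; in this class one molecule passes through the saddle point, and barriers count from the reactant at its lowest located minimum. The Gibbs free energy of activation is the electronic barrier plus the changes in zero-point energy and thermal enthalpy, plus the entropy term, which is minus the temperature times the change in entropy. The barrier goes from 35.9 kcal/mol in electronic energy to 33.9 kcal/mol in free energy: by -2.0 kcal/mol. In the 208 reactions counted for this class the median correction is -1.8 kcal/mol, four in five from -2.5 kcal/mol to -1.3 kcal/mol; here it lies inside that range. For a further reaction of the class: its electronic barrier less 1.8 kcal/mol, margin 0.7 kcal/mol: enough in at least four of five counted reactions. Here: 35.9 kcal/mol less 1.8 kcal/mol leaves 34.1 kcal/mol, against 33.9 kcal/mol computed: 0.2 kcal/mol apart, inside the margin.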